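Which bonds have to be made and broken here, and between which labelled atoms? Take the step as drawn: `C1COC(C[CH2:9][N+:6]#[C-:3])O1>>C1COC(C[CH2:9][C:3]#[N:6])O1`. The step drawn here, read from left to right, is a rearrangement of an isocyanide to a nitrile. You have one new bond and one lost bond: C9-C3 forms and C9-N6 breaks. What do you find on the left? The molecule holds a five-membered ring of two oxygens and three carbons, and the ring carbon between the two oxygens carries a chain of two methylene groups. C9 is the outer methylene carbon of that chain, and it is bonded to N6. N6 bears a formal positive charge and is triple-bonded to C3, which bears a formal negative charge and has N6 as its sole partner. And on the right? C9 is now bonded to C3, C3 is triple-bonded to N6, N6 is the terminal atom, and neither atom bears a formal charge. The geometries come from B3LYP-D3(BJ)/def2-SVP and stay the same at both levels; by reaction energy is meant the difference between the reactant and the product, each at its lowest located minimum; the energies are electronic, in the gas phase. This step's reaction energy reads -20.5 kcal/mol at B3LYP-D3(BJ)/def2-SVP and -21.9 kcal/mol at B3LYP-D3(BJ)/def2-TZVP; the shift is -1.4 kcal/mol. For this class (192 counted steps), the median shift is -1.6 kcal/mol and eight of ten fall between -1.7 kcal/mol and -1.3 kcal/mol; among those counted, this step lies inside that span. Given a further step of the class, the estimate of the reaction energy at B3LYP-D3(BJ)/def2-TZVP is the value at B3LYP-D3(BJ)/def2-SVP less 1.6 kcal/mol, allowing 0.3 kcal/mol (how far that span reaches from its median); such a margin covers the move from one level to the other and says nothing of the error left at the second. For this step the rule yields -20.5 kcal/mol less 1.6 kcal/mol, that is -22.1 kcal/mol, against -21.9 kcal/mol at B3LYP-D3(BJ)/def2-TZVP; the two values lie 0.2 kcal/mol apart, inside the margin.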